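`C[C:6](C)=[N+:1]=[N-:7].C/[CH:8]=[CH:9]/C>>C[C:6]1(C)[N:1]=[N:7][C@H:9](C)[C@H:8]1C`

`C[C:6](C)=[N+:1]=[N-:7].C/[CH:9]=[CH:8]/[N+](=O)[O-]>>C[C:6]1(C)[N:1]=[N:7][C@@H:9](C)[C@@H:8]1[N+](=O)[O-]`

The pair shown is made of two reactions of a single class: each time, from left to right as drawn, a 1,3-dipolar cycloaddition of a diazo compound to an alkene.

The single change between the two structures is the group on C8: a methyl group in the methyl member, a nitro group in the nitro member. Left-hand side of each reaction: two separate molecules. One is the diazo compound, identical in both members, a chain C6, N1, N7 with two methyl groups on C6, a formal plus on N1 and a formal minus on N7. The other is the alkene, C8 double-bonded to C9, with a methyl group on C9 and the changed group on C8. Right-hand side: one molecule, a five-membered ring running C6, C8, C9, N7, N1, and the formal charges on N1 and N7 are gone. New on the right in both members: C6-C8 and N7-C9. C6-N1 drops to a single bond, and so does C8-C9. Now the changed group. On the left it sits directly on C8, an alkene carbon. On the right it sits on C8 as a ring carbon bonded to C6. Either way it stands on an atom whose bonds change, and next to C9, another such atom.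

In the solvent model no structure is relaxed again: reactants and products stand as optimised in the gas phase; the reaction energies compared are electronic ones, from the single level B3LYP-D3(BJ)/def2-SVP; either member's reaction energy is a difference between the separate, relaxed molecules of the two sides: right-hand side less left-hand side; a difference of 1.0 kcal/mol or less is too close to call; above that, the lower reaction energy is the more negative or less positive one.

The methyl member's reaction energy in the gas phase amounts to -35.2 kcal/mol, the nitro member's to -35.9 kcal/mol; with a difference of 0.7 kcal/mol no lower member is named.

For the reaction energy in a conductor-like polarizable continuum model of acetonitrile the calculation returns -37.2 kcal/mol for the methyl member and -36.0 kcal/mol for the nitro member: a difference of 1.2 kcal/mol, and the methyl member lies lower.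

The difference, the nitro member's reaction energy less the methyl member's, is itself a reaction energy: that of a formal exchange, the nitro member's reaction run forwards and the methyl member's run backwards.

From the gas phase to the conductor-like model of acetonitrile, -2.0 kcal/mol is the shift of the methyl member's reaction energy and -0.1 kcal/mol that of the nitro member's; that takes the difference from -0.7 kcal/mol to +1.2 kcal/mol: a change of 1.9 kcal/mol.

The count for this class covers 132 pairs built from 150 reactions: a pair's difference changes by a median of 0.6 kcal/mol, against 1.6 kcal/mol for a reaction energy alone, both as sizes; in eight pairs out of ten the change is 1.3 kcal/mol or less; 92 pairs can be ranked in the gas phase, and in the conductor-like model of acetonitrile the ranking is unchanged in 84, reversed in none and lost, as too close, in 8; the pairs counted for the class include this pair.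

Given a further pair from this class, estimate the difference in the conductor-like model of acetonitrile by the one in the gas phase; eight times out of ten the two lie within 1.3 kcal/mol; in 84 of the 92 ranked pairs the lower member stays the same; for a single reaction energy the median shift is 1.6 kcal/mol: at least twice a difference's 0.6 kcal/mol; the 1.3 kcal/mol reflects how the differences scatter, not how accurate the continuum model is.

Held against that rule, this pair's difference changes by 1.9 kcal/mol, outside the rule's 1.3 kcal/mol; and a ranking is possible in the conductor-like model of acetonitrile (the methyl member lower) but not in the gas phase.

How often such an estimate holds was counted on some computed cases of the class; for further cases it may hold less often.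

The gas-phase reaction energies are better taken from ωB97M-V/def2-TZVP, which on the same geometries gives -42.9 kcal/mol for the methyl member and -43.0 kcal/mol for the nitro member.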